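`C/[N:1]=[N+:2](\C)[N-:9]c1ccccc1.Br[C:5]#[CH:6]`

Note to self on this one: start with the groups. In the chain of three nitrogens, N1 carries a methyl group, N2 in the middle carries the second methyl group, and N9 at the other end carries a phenyl group. On the alkyne, C5 carries the bromine and C6 carries the one hydrogen. The whole step as drawn: `C/[N:1]=[N+:2](\C)[N-:9]c1ccccc1.Br[C:5]#[CH:6]>>C[N:1]1[N:2](C)[N:9](c2ccccc2)[CH:6]=[C:5]1Br`.

Now the drawn bonds on the left. N1 is doubly bonded to N2, and N2 is singly bonded to N9. N2 bears a formal plus charge and N9 a formal minus charge, so the chain is neutral overall. C5 and C6 share a triple bond. Every atom of both reactants ends up in the product.

Reading the labels across the arrow, each end of the chain meets one end of the triple bond. N1 joins C5, so the methyl-bearing nitrogen ends up on the carbon with the bromine. N9 joins C6, so the phenyl-bearing nitrogen ends up on the carbon with the hydrogen. Two new bonds form in the same step, and a five-membered ring closes in the product as drawn, running N1, N2, N9, C6, C5. N1-N2 drops to a single bond. C5-C6 drops to a double bond, the one double bond of that ring. The formal charges on N2 and N9 are gone on the right: each of the three nitrogens has three single bonds there.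

At the saddle point the reacting atoms form a ring of five atoms, with N1, N2, N9, C6 and C5 all in it. The methyl groups, the phenyl ring and the bromine stay on the atoms where they are drawn. What remains is the height of this one saddle point.

Each number in a solvent rests on single points at the gas-phase geometries, in electronic energy at B3LYP-D3(BJ)/def2-SVP, and is set against the gas phase; the barrier is counted from the complex of the two partners; up to 0.5 kcal/mol counts as about the same. The step behind every figure from here on joins N1 to C5 and N9 to C6. For this closure the calculation finds a barrier of 15.6 kcal/mol in the gas phase. The conductor-like model raises the barrier by 1.2 kcal/mol in acetonitrile and raises it by 0.6 kcal/mol in toluene. SMD raises the barrier by 0.4 kcal/mol in acetonitrile and lowers it by 0.1 kcal/mol in toluene: both count as about the same as in the gas phase. The two continuum models part most for acetonitrile: SMD gives a barrier 0.8 kcal/mol lower than the conductor-like model. The charges are IAO charges. The labelled atoms are the three chain nitrogens N1, N2 and N9 and the two alkyne carbons C5 and C6, and at them N1-C5 and N9-C6 form, N1-N2 drops to a single bond and C5-C6 drops to a double bond, with N2-N9 drawn single on both sides. At the transition state the labelled atoms bear 0.22 e less charge, signs aside, than at the reactant end of the path. Of every 100 steps computed alike whose labelled atoms bear over 0.10 e less charge, signs aside, at the transition state, acetonitrile in the conductor-like model lowers the barrier in 31, leaves it about the same in 35 and raises it in 34: this step is one of the 34 with the higher barrier; in SMD acetonitrile leaves this step's barrier about the same.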